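In `C/[CH:8]=[N:3]\N.O/[CH:9]=[CH:1]/[NH2:6]>>[H]/[N:6]=[CH:1]/[CH:9](O)[CH:8](C)[NH:3]N`, C8-C9 forms. N3-H6 forms in the same step. N6-H6 breaks. What changes in this step is this: a carbon-carbon bond forms, a hydrogen-nitrogen bond forms, a hydrogen-nitrogen bond breaks, a carbon-nitrogen single bond becomes a double bond, a carbon-carbon double bond becomes a single bond and a carbon-nitrogen double bond becomes a single bond; the class of this step holds steps that start from two molecules, taken from a public data set and computed anew, that share one pattern of such changes with it. Membership goes by the changing bonds and by which of them share an atom, not by what else the molecules bear; the largest member has 10 non-hydrogen atoms. One molecule is the hydrazone of acetaldehyde: C8 carries a methyl group and one hydrogen and is doubly bonded to N3, and N3 carries a terminal amino group. The other is an alkene with a hydroxyl group at one end and an amino group at the other: C9 carries the hydroxyl group and one hydrogen, C1 carries one hydrogen and N6, and N6 carries two hydrogens, H6 among them. The reacting atoms C8, C9, C1, N6, H6 and N3 form a ring of six atoms at the saddle point. C9-C1 drops to a single bond, C8-N3 drops to a single bond, and N6-C1 rises to a double bond. In the product C8 bears the methyl group, one hydrogen and N3 alongside the new bond to C9; N3 bears the former H6 and the amino group; C9 bears the hydroxyl group and one hydrogen between C8 and C1; and N6, with one hydrogen left, is the nitrogen of an imine at C1. Electronic energies in the gas phase, barriers from the separated molecules; both levels on geometries from B3LYP-D3(BJ)/def2-SVP. This step's barrier is 25.1 kcal/mol at M06-2X/def2-TZVP and 26.1 kcal/mol at ωB97M-V/def2-TZVP: it moves by +1.0 kcal/mol. Among the 34 steps of its class computed alike the median move is +1.0 kcal/mol; between 0.0 kcal/mol and +1.7 kcal/mol lie eight of ten: this step lies inside that span. The barrier at ωB97M-V/def2-TZVP of a next step computed alike is estimated by its barrier at M06-2X/def2-TZVP with the class's median added, give or take 1.0 kcal/mol: of the steps counted, eight of ten or more bear that out. On this step itself the barrier at M06-2X/def2-TZVP lies 1.0 kcal/mol from the one at ωB97M-V/def2-TZVP; the median added brings it to 26.1 kcal/mol, 0.0 kcal/mol away: within the allowance. This step is one of the 34 steps counted.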